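`C[c:5]1[n:2][n:9][cH:7][n:1][n:10]1.CC(C)(C)[C:6]#[CH:3]>>CC(C)(C)[C:6]1=[CH:3][C@@:5]2(C)[N:2]=[N:9][C@@H:7]1[N:1]=[N:10]2`

`C[c:5]1[n:2][n:9][cH:7][n:1][n:10]1.COB(OC)[C:6]#[CH:3]>>COB(OC)[C:6]1=[CH:3][C@:5]2(C)[N:2]=[N:9][C@H:7]1[N:1]=[N:10]2`

As drawn, from left to right, either reaction is a Diels-Alder reaction of an azine with an alkyne.

One group is all that separates the two drawings: C6 of the alkyne carries a tert-butyl group in the tert-butyl member and a dimethoxyboryl group, with boron attached directly to C6, in the dimethoxyboryl member. Everything else is shared. The azine in both is a tetrazine, a six-membered ring of C5, N2, N9, C7, N1 and N10, with a methyl group on C5 and a hydrogen on C7. The alkyne is terminal, with a hydrogen on C3 and a triple bond between C3 and C6. Two new bonds form, C5-C3 and C7-C6, joining the two ring carbons of the azine to the two alkyne carbons. No bond breaks outright. C3-C6 drops to a double bond, N2-N9 and N10-N1 rise to double bonds, and C5-N2, C5-N10, N1-C7 and N9-C7 drop to single bonds. The changed group sits directly on an atom that gains a bond. Each product is a bridged bicycle with C5 and C7 as bridgeheads, linked by three two-atom bridges: N2-N9, N10-N1 and C3-C6. The methyl group stays on C5.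

The numbers compared are electronic energies at B3LYP-D3(BJ)/def2-SVP; the zero of both barriers is the separated molecules; the energies in both media rest on the geometries optimised in the gas phase; gaps of 1.0 kcal/mol or less are left uncalled. The tert-butyl member comes to a barrier of 13.6 kcal/mol in the gas phase, the dimethoxyboryl member to one of 11.1 kcal/mol: the dimethoxyboryl member has the lower barrier, by 2.5 kcal/mol. In a conductor-like polarizable continuum model of toluene, the tert-butyl member has a barrier of 13.7 kcal/mol and the dimethoxyboryl member one of 11.9 kcal/mol; between the two lies a gap of 1.8 kcal/mol, the dimethoxyboryl member being the lower. Going from the gas phase to the conductor-like model of toluene, the barrier of the tert-butyl member moves by +0.1 kcal/mol, that of the dimethoxyboryl member by +0.8 kcal/mol; with its sign, as the dimethoxyboryl member's barrier less the tert-butyl member's, the gap reads -2.5 kcal/mol and then -1.8 kcal/mol: a move of 0.7 kcal/mol. With 50 pairs of 50 reactions of this class counted, the sizes of the moves have these medians: 0.3 kcal/mol for a barrier, 0.3 kcal/mol for a gap; for eight of ten gaps the move is 0.6 kcal/mol or less; 22 of the pairs have a gap that is called in the gas phase: in the conductor-like model of toluene the order is kept in 16 of these, turned round in none and too close to call in 6; the count takes in this pair too. With a further pair of the class in view, the gap in the conductor-like model of toluene is usually found within 0.6 kcal/mol of the gap in the gas phase; a barrier by itself moves by 0.3 kcal/mol in the median, no further than a gap (0.3 kcal/mol); these numbers leave aside how near the continuum model comes to the truth. This pair's gap moves by 0.7 kcal/mol, beyond the allowance of 0.6 kcal/mol; and the order stands: the lower barrier is the dimethoxyboryl member's in the gas phase and in the conductor-like model of toluene.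

How often such an estimate holds was counted on some computed cases of the class; for further cases it may hold less often.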